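In `c1coc([C:9](=[O:1])[SiH3:8])n1>>c1coc([C:9][O:1][SiH3:8])n1` the carbonyl carbon C9 bears a silyl group, the oxygen O1 and an oxazol-2-yl ring, joined through the ring carbon between nitrogen and oxygen. The partner `N#Cc1ccc([C:9](=[O:1])[SiH3:8])cc1` has the same silyl carbonyl unit, with a 4-cyanophenyl group in that position. Its cyano group stands on the ring carbon opposite the point of attachment. The one change sits directly on C9, an atom that loses a bond. Silicon moves from carbon to oxygen: Si8-O1 forms, Si8-C9 breaks and C9-O1 drops to a single bond. In the drawn product C9 holds just the varied group and O1.

What should the group on C9 do to the barrier? The forecaster pictured C9 developing an in-plane lone pair while its out-of-plane orbital empties. The forecaster mistakenly placed the ring nitrogen directly on C9, though a ring carbon lies between them, and reasoned that a nitrogen so placed would stabilise that lone pair well. It reasoned that the electron-rich oxazole ring would also donate into the emptying orbital at short range. The forecaster expected the cyano group to have a diluted effect from the far end of its benzene ring. The forecaster assumed that the two reactants would offset little of the difference. It expected the oxazol-2-yl member to have the lower barrier. It guessed a size for the gap between the two as well.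

The level is ωB97M-V/def2-TZVP//B3LYP-D3(BJ)/def2-SVP in the gas phase and the energies are given in electronic energy, unless something else is named; a barrier is counted from the reactant at its lowest located minimum. The blind forecast that the oxazol-2-yl member would have the lower barrier does not hold: the barrier in electronic energy above the reactant at its lowest located minimum at ωB97M-V/def2-TZVP//B3LYP-D3(BJ)/def2-SVP in the gas phase for the 4-cyanophenyl member, 29.2 kcal/mol, is lower than that for the oxazol-2-yl member, 33.5 kcal/mol. As for the size of the gap, the blind forecast of 3.0 kcal/mol for the gap by which the oxazol-2-yl member would lie below the other, both barriers taken in electronic energy above the reactant at its lowest located minimum at ωB97M-V/def2-TZVP//B3LYP-D3(BJ)/def2-SVP in the gas phase, came out 7.3 kcal/mol too large.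

In the calculation, with the 4-cyanophenyl group in place of the oxazol-2-yl group on C9, the barrier in electronic energy above the reactant at its lowest located minimum at ωB97M-V/def2-TZVP//B3LYP-D3(BJ)/def2-SVP in the gas phase of the 4-cyanophenyl member lies 4.3 kcal/mol below that of the oxazol-2-yl member.

What do the two transition states look like? The bond orders are of Wiberg's kind, in the IAO basis and the charges are IAO charges, at B3LYP-D3(BJ)/def2-SVP. The transition state is central in both members.

The varied group stands on C9. The bond to ask about next is Si8-C9, the one that breaks at that carbon. In the computed structures, Si8-C9 at the transition state of the 4-cyanophenyl member, 2.05 Å, is longer than that bond at the transition state of the oxazol-2-yl member, 2.01 Å.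

Then comes O1, the atom that takes the silicon. At this atom, the charge on O1 at the transition state of the 4-cyanophenyl member, -0.47 e, is more negative than that at the transition state of the oxazol-2-yl member, -0.44 e. For the forming bond and the two remaining atoms, the two members are about the same in the Si8-O1 distance, the charge on Si8 and the charge on C9, all at the transition state.

Where does the step end? The reaction energy in electronic energy between the separate, relaxed molecules of the two sides at ωB97M-V/def2-TZVP//B3LYP-D3(BJ)/def2-SVP in the gas phase for the oxazol-2-yl member, 28.7 kcal/mol, is higher than that for the 4-cyanophenyl member, 26.3 kcal/mol.

One last look goes back to the barriers: the barrier in electronic energy above the reactant at its lowest located minimum at B3LYP-D3(BJ)/def2-SVP in the gas phase for the oxazol-2-yl member, 39.4 kcal/mol, is higher than that for the 4-cyanophenyl member, 35.8 kcal/mol.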